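Question: for the shift of the tert-butyl group from nitrogen to oxygen in `C[C:6](C)(C)[NH:1][C:2](N)=[O:9]`, giving `[H]/N=C(\N)OC(C)(C)C`, how high is the barrier and what does the transition state look like?

The forecaster could see the two drawn structures, the list of bonds that change, the method and the medium. It could see no energy, no length and no bond order from the calculation. What the structures show is this. The quaternary carbon C6 carries three methyl groups and is bonded to N1 in the reactant. N1 is bonded to the carbonyl carbon C2, and C2 bears O9 and an amino group. In the product C6 stands on O9. So C6-N1 breaks, C6-O9 forms, N1-C2 rises to a double bond, and C2-O9 drops to a single bond. The reacting atoms N1, C2, O9 and C6 close a ring of four atoms at the transition state.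

The forecaster reasoned that the product gives up the carbonyl group of the reactant and should therefore be the less stable of the two. From that it expected a transition state placed toward the product side, a late one. The forecaster argued that a saturated carbon moving across so tight a ring could not keep strong bonding to both ends at once. It reasoned that C6 with its three methyl groups would become cation-like, while the rest of the molecule would carry a negative charge spread over N1, C2 and O9. On this reasoning both partial bonds to C6 should be long at the transition state. The forecaster expected the forming bond to oxygen to be the shorter of the two, since it thought the transition state late and oxygen the smaller atom. For the barrier the forecaster thought of a carbon-nitrogen bond breaking with no outside partner to help and no surrounding medium to ease a separation of charge, so the cost should be high. It expected the tertiary centre and the spreading of the negative charge to keep the barrier under the cost of pulling the two ions fully apart.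

Now the calculation, beginning with the geometry. The located saddle point has a single imaginary frequency of 388i cm-1, and the path runs in one stage. The new bond comes up for inspection at this point: the product has C6-O9 measuring 1.46 Å at the product end of the path, while the optimised saddle point has C6-O9 measuring 2.27 Å at the transition state. On this distance, the forecast of 2.15 Å for C6-O9 came out 0.12 Å too short, which counts as a hit. The bond to nitrogen starts with C6-N1 measuring 1.48 Å at the reactant end of the path and is found with C6-N1 measuring 2.41 Å at the transition state. The forecast of 2.30 Å for C6-N1 came out 0.11 Å too short, which counts as a hit.

How far has each bond come? A convention is needed here: bond orders are Wiberg bond orders in the IAO basis and charges are IAO charges, at B3LYP-D3(BJ)/def2-SVP. The saddle point shows a C6-O9 bond order of 0.28 at the transition state and a C6-N1 bond order of 0.25. Within the urea part it shows an N1-C2 bond order of 1.49 and a C2-O9 bond order of 1.34. Expressed as progress, C6-O9 has made 32% of its change in bond order, and C6-N1 has made 74% of its change in bond order. For the pair, the two forming and breaking bonds have made 53% of their change in bond order on average. Concerning the placement of the saddle point along the path, the blind forecast that the transition state would be late does not hold: this is a central transition state.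

The remaining item is the energy. For the convention, energies are given in electronic energy at M06-2X/def2-TZVP//B3LYP-D3(BJ)/def2-SVP in the gas phase, unless something else is named, and a barrier is counted from the minimum at the reactant end of the path. Between reactant and product lies an 18.2 kcal/mol reaction energy in electronic energy between the minima at the two ends of the path at M06-2X/def2-TZVP//B3LYP-D3(BJ)/def2-SVP in the gas phase. Two other methods were applied to the same structures: one returns a barrier of 72.8 kcal/mol in electronic energy above the minimum at the reactant end of the path at B3LYP-D3(BJ)/def2-SVP in the gas phase. The other returns a barrier of 73.8 kcal/mol in electronic energy above the minimum at the reactant end of the path at ωB97M-V/def2-TZVP//B3LYP-D3(BJ)/def2-SVP in the gas phase. The climb from `CC(C)(C)NC(N)=O` to the saddle point comes out as a barrier of 76.9 kcal/mol in electronic energy above the minimum at the reactant end of the path at M06-2X/def2-TZVP//B3LYP-D3(BJ)/def2-SVP in the gas phase. As to this height, the blind forecast of 46.0 kcal/mol for the barrier in electronic energy above the minimum at the reactant end of the path at M06-2X/def2-TZVP//B3LYP-D3(BJ)/def2-SVP in the gas phase came out 30.9 kcal/mol too low.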